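`C[S@@:1](=[O:6])[S:8][CH2:9]c1cccc(Cl)c1`

Read from the drawing, S1 carries a methyl group and, by a double bond, the oxygen O6, and S1 is joined through S8 to C9. C9 is a benzylic carbon: it bears H9 and a benzene ring with a chlorine in the meta position. The step as drawn is `C[S@@:1](=[O:6])[S:8][CH2:9]c1cccc(Cl)c1>>C[S:1][OH:6].Clc1cccc([CH:9]=[S:8])c1`. As drawn, from left to right, this step is a syn elimination of a thiosulfinate over five centres, giving a thiocarbonyl compound and a sulfenic acid. H9-O6 forms, while H9-C9 and S8-S1 break. On the way C9-S8 rises to a double bond and S1-O6 drops to a single bond. At the transition state the reacting atoms H9, O6, S1, S8 and C9 form a ring of five atoms. As to terms, by bond order is meant the Wiberg bond order in the IAO basis, by charge the IAO charge, at B3LYP-D3(BJ)/def2-SVP.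

From the structures the forecaster reasoned that the weak sulfur-sulfur bond would be a cheap bond to give up. It reasoned that the benzylic position and the meta chlorine should help the departure of the hydrogen from carbon. The forecaster concluded that these features would pull the barrier down. The hydrogen transfer was expected to leave the carbon-hydrogen bond well stretched and the oxygen-hydrogen bond already short. The forecaster inferred that the breaking carbon-hydrogen bond would have moved further in bond order than the forming oxygen-hydrogen bond.

The calculation starts from H9-C9 at 1.10 Å at the reactant end of the path and S8-S1 at 2.23 Å. The optimised saddle point then has lengths of 1.24 Å for H9-O6 and 1.37 Å for H9-C9 and 2.54 Å for S8-S1 at the transition state. On the carbon side of the migrating hydrogen, the forecast of 1.42 Å for H9-C9 came out 0.05 Å too long, which counts as a hit. The forecast of 1.22 Å for H9-O6 came out 0.02 Å too short, which counts as a hit. The path finishes with H9-O6 at 0.98 Å at the product end of the path.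

How far has each bond come? In bond order the saddle point has H9-O6 with a bond order of 0.44 at the transition state and H9-C9 with a bond order of 0.44. Around the ring the structure also shows C9-S8 with a bond order of 1.31 and S1-O6 with a bond order of 1.11. The bond order of H9-C9 at the transition state, 0.44, and that of S8-S1, 0.45, are about the same. H9-O6 has covered 53% of the way to its product bond order at the transition state, and H9-C9 has covered 55% of the way to its product bond order. S8-S1 has covered 46% of the way to its product bond order. The blind forecast that H9-C9 would be further along than H9-O6 at the transition state does not hold: H9-C9 and H9-O6 are about equally far along at the transition state. Along the path H9-C9 and H9-O6 change together, and the path runs in one stage. The three forming and breaking bonds have made 51% of their change in bond order on average at the transition state, with a synchronicity of 0.94 at the transition state. This is a central transition state.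

How high is the climb to this structure? What follows is electronic energy at ωB97M-V/def2-TZVP on geometries from B3LYP-D3(BJ)/def2-SVP in the gas phase wherever nothing else is named, with each barrier counted from the reactant at its lowest located minimum. The calculation gives a barrier of 25.2 kcal/mol in electronic energy above the reactant at its lowest located minimum at ωB97M-V/def2-TZVP//B3LYP-D3(BJ)/def2-SVP in the gas phase. The blind forecast of 26.0 kcal/mol for the barrier in electronic energy above the reactant at its lowest located minimum at ωB97M-V/def2-TZVP//B3LYP-D3(BJ)/def2-SVP in the gas phase came out 0.8 kcal/mol too high, which counts as a hit. Where does the step end? Its two products stand at a reaction energy of 19.4 kcal/mol in electronic energy between the separate, relaxed molecules of the two sides at ωB97M-V/def2-TZVP//B3LYP-D3(BJ)/def2-SVP in the gas phase.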